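In the diazo ketone `CC(=O)[CH:5]=[N+:6]=[N-:2]` an acetyl group sits on C5, the carbon that carries the two nitrogens N6 and N2. In the alkene `COC[C:9](C)=[CH2:7]` the carbon C9 bears a methyl group and a methoxymethyl group, while C7 is a plain methylene end.

Which bonds must change? C5-C7 forms and N2-C9 forms, and the product `COC[C@:9]1(C)[N:2]=[N:6][C@@H:5](C(C)=O)[CH2:7]1` is a ring of five atoms in which C9 has four carbon or nitrogen neighbours and no hydrogen. The reacting atoms at the transition state make a ring of five atoms as well, with the acetyl carbonyl group s-trans to the C5-N6 bond.

How high should the climb be? The forecaster reasoned that the acetyl group pulls electron density from C5, and so mistook C5 for the electrophilic end of the three-atom unit, though in a diazo compound the carbon is the nucleophilic end. It reasoned that the two groups on C9 push density toward C7, so that the supposedly electrophilic C5 would seek C7 and the terminal nitrogen would go to C9. The forecaster argued that building a fully substituted centre at C9 should cost something, and that an alkene with no conjugating group should react without special ease.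

What should the step release? The forecaster thought that trading two pi bonds for two sigma bonds would set free the energy stored in the diazo group. It reasoned that the ketone conjugation lost from the reactant and the new ring should take something back.

For everything that follows, the level is ωB97M-V/def2-TZVP//B3LYP-D3(BJ)/def2-SVP in the gas phase and the energies are given in electronic energy, unless something else is named; a barrier is counted from the separated molecules. The saddle point stands as a 19.3 kcal/mol barrier in electronic energy above the separated molecules at ωB97M-V/def2-TZVP//B3LYP-D3(BJ)/def2-SVP in the gas phase. On this climb, the blind forecast of 19.0 kcal/mol for the barrier in electronic energy above the separated molecules at ωB97M-V/def2-TZVP//B3LYP-D3(BJ)/def2-SVP in the gas phase came out 0.3 kcal/mol too low, which counts as a hit. The blind forecast of -33.0 kcal/mol for the reaction energy in electronic energy between the separate, relaxed molecules of the two sides at ωB97M-V/def2-TZVP//B3LYP-D3(BJ)/def2-SVP in the gas phase came out 3.0 kcal/mol too high.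

What does the same saddle point become in other kinds of energy? With the vibrations counted at rest, going from electronic energy to electronic energy with zero-point energy at B3LYP-D3(BJ)/def2-SVP in the gas phase raises the barrier, counted from the separated molecules, by 1.2 kcal/mol. For the thermal step beyond that, going from electronic energy to enthalpy at B3LYP-D3(BJ)/def2-SVP in the gas phase moves the barrier, counted from the separated molecules, by 0.7 kcal/mol, which counts as about the same.

Then comes the free energy, where going from electronic energy to free energy (harmonic, 1 atm) at B3LYP-D3(BJ)/def2-SVP in the gas phase raises the barrier, counted from the separated molecules, by 14.2 kcal/mol. The result is a 33.5 kcal/mol barrier in free energy (harmonic, 1 atm) above the separated molecules at ωB97M-V/def2-TZVP//B3LYP-D3(BJ)/def2-SVP in the gas phase. With the low modes treated after Grimme the calculation has a 34.2 kcal/mol barrier in free energy (low modes after Grimme, 1 atm) above the separated molecules at ωB97M-V/def2-TZVP//B3LYP-D3(BJ)/def2-SVP in the gas phase.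

One choice remains. The standard state customary for dissolved species fixes every species at a concentration of one mole per litre, where the gas convention fixes a pressure of one atmosphere. In that convention the harmonic value is a 31.6 kcal/mol barrier in free energy (harmonic, 1 M) above the separated molecules at ωB97M-V/def2-TZVP//B3LYP-D3(BJ)/def2-SVP in the gas phase.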